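`C[Si](C)(C)[N:2]=[N+:9]=[N-:3].CC(=O)[C:7]#[CH:5]`

A trimethylsilyl group sits on N2 of the azide `C[Si](C)(C)[N:2]=[N+:9]=[N-:3]`, and an acetyl group sits on C7 of the alkyne `CC(=O)[C:7]#[CH:5]`; the hydrogen of that alkyne sits on C5, and the product side is `CC(=O)[c:7]1[n:3][n:9][n:2]([Si](C)(C)C)[cH:5]1`. As drawn, from left to right, this step is a 1,3-dipolar cycloaddition of an azide to an alkyne. The azide is a chain of three nitrogens, N2, N9 and N3, drawn with a formal positive charge on N9 and a formal negative charge on N3, and N2 is its one nitrogen bonded to silicon. The alkyne is a ketone as well: C7 is bonded to the carbonyl carbon, which also bears a methyl group, and C5 is the carbon at the open end of the triple bond. The product is one neutral molecule, a triazole: a ring of five atoms, three nitrogens and two carbons. Two bonds are new on the product side: N2-C5 joins the silyl-bearing nitrogen to the hydrogen-bearing carbon, and N3-C7 joins the end nitrogen of the azide to the acetyl-bearing carbon; the drawing marks none as broken. N2-N9 drops to a single bond. C5-C7, drawn triple in the alkyne, is a ring bond in the product. The formal charges of the azide are gone from the drawing. Each reaction energy is taken between the separate, relaxed molecules of the two sides; the geometries come from B3LYP-D3(BJ)/def2-SVP and stay the same at both levels; electronic energies in the gas phase are used throughout. At B3LYP/def2-SVP this step's reaction energy is -68.2 kcal/mol; at B3LYP-D3(BJ)/def2-SVP it is -74.4 kcal/mol: a shift of -6.2 kcal/mol. Over 427 counted steps of this class, the same change of level shifts the reaction energy by -6.7 kcal/mol in the median, by -8.2 kcal/mol to -5.3 kcal/mol in eight of ten; this step, one of those counted, lies inside that span. For a further step of this class, its reaction energy at B3LYP/def2-SVP less 6.7 kcal/mol stands for the one at B3LYP-D3(BJ)/def2-SVP, usually to within 1.5 kcal/mol (how far that span reaches from its median); what the margin covers is the shift's spread among the counted steps, not the error of either level. On this step: -68.2 kcal/mol less 6.7 kcal/mol gives -74.9 kcal/mol; the value computed at B3LYP-D3(BJ)/def2-SVP is -74.4 kcal/mol; the two values lie 0.5 kcal/mol apart, inside the margin.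

How often such an estimate holds was counted on some computed cases of the class; for further cases it may hold less often.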